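I start with what the forecaster could see: the structures, the bonds that change, the level and the medium. No number of the calculation reached it. I write the reaction down as drawn: `Clc1ccc(/[CH:1]=[S+:7]/[O-:8])cc1.C[C:6]#[C:9]C(F)(F)F>>C[C:6]1=[C:9](C(F)(F)F)[C@@H:1](c2ccc(Cl)cc2)[S:7][O:8]1`. As drawn, from left to right, this step is a 1,3-dipolar cycloaddition of a sulfine (a thiocarbonyl oxide) to an alkyne. Partner A is `[O-:8]/[S+:7]=[CH:1]/c1ccc(Cl)cc1`, which bears C1, S7 and O8, and partner B is `C[C:6]#[C:9]C(F)(F)F`, which bears C6 and C9.

I read the drawing before anything else. C1 carries the chlorophenyl group and is double-bonded to S7. S7 links C1 to O8. C6 bears the methyl group and C9 bears the trifluoromethyl group, and a triple bond joins these two carbons. Two bonds must form: C1-C9 and O8-C6. C1-S7 drops to a single bond. C9-C6 drops to a double bond. A ring of five atoms closes, with C1, S7, O8, C6 and C9 as its members. That much is certain from the drawing alone.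

Now the forecaster's line of thought. The forecaster reasoned that the trifluoromethyl group would leave C6 as the electrophilic site of the alkyne. It reasoned that O8 would be the nucleophilic end of the dipole and that it would pair with C6. It expected C1 to pair with C9. Both pairings should have an electronic push, so the transition state should be balanced. The forecaster argued that the long bonds to sulfur would hold the two ends of the dipole well apart. It expected both new bonds to form at comparable distances. It expected C1-C9 to be slightly more advanced, since a forming carbon-carbon bond would reach the bonding region at a longer distance than a carbon-oxygen bond. It guessed a length for each forming bond. The forecaster assumed that an alkyne would be a sluggish partner and that a sulfine would be a modest dipole. It expected the trifluoromethyl group and the polarity match to lower the cost. It guessed a figure for the barrier above the complex. It expected a central transition state.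

I turn to the saddle point and take one bond at a time. The optimised structure has a C1-C9 distance of 2.28 Å at the transition state. The forecast of 2.20 Å for C1-C9 is 0.08 Å shorter than the calculated value and counts as a hit. The oxygen end comes next, with an O8-C6 distance of 2.11 Å. The forecast of 2.28 Å for O8-C6 is 0.17 Å longer than the calculated value. The finished ring has a C1-C9 distance of 1.52 Å at the product end of the path and an O8-C6 distance of 1.35 Å.

Next comes the look of the saddle point. Charges are IAO charges and bond orders are Wiberg bond orders in the IAO basis, at B3LYP-D3(BJ)/def2-SVP. The two new bonds stand at C1-C9 with a bond order of 0.29 at the transition state and O8-C6 with a bond order of 0.30. The bonds already present carry C1-S7 with a bond order of 1.31, C9-C6 with a bond order of 2.39 and O8-S7 with a bond order of 1.14. C1-C9 stands at 30% of its change in bond order. O8-C6 stands at 27% of its change in bond order. The two forming bonds have made 28% of their change in bond order on average. The blind forecast that the transition state would be central does not hold: this is an early transition state. At the transition state, C1-C9 and O8-C6 are about equally far along. The path runs in one stage. Along the path C1-C9 and O8-C6 change together.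

I settle the orbitals now. The gap from the HOMO of partner A to the LUMO of partner B at B3LYP-D3(BJ)/def2-SVP, 6.4 eV, is larger than the gap from the HOMO of partner B to the LUMO of partner A at B3LYP-D3(BJ)/def2-SVP, 5.4 eV.

Energy is what remains. What follows is electronic energy at ωB97M-V/def2-TZVP on geometries from B3LYP-D3(BJ)/def2-SVP in the gas phase wherever nothing else is named, with each barrier counted from the complex of the two partners. I begin with the price of distorting each partner. The electronic distortion energy of partner B at B3LYP-D3(BJ)/def2-SVP in the gas phase, 12.1 kcal/mol, is larger than that of partner A, 9.1 kcal/mol. Against that price stands an electronic interaction energy of -16.4 kcal/mol between the two distorted partners at the transition state at B3LYP-D3(BJ)/def2-SVP in the gas phase. Over the whole step the calculation arrives at a reaction energy of -51.1 kcal/mol in electronic energy between the minima at the two ends of the path at ωB97M-V/def2-TZVP//B3LYP-D3(BJ)/def2-SVP in the gas phase.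

One question is left: how high is the climb? The barrier in electronic energy above the complex of the two partners in the gas phase, always with the saddle point and the minima on both sides as optimised at B3LYP-D3(BJ)/def2-SVP, comes to 15.0 kcal/mol at B3LYP-D3(BJ)/def2-SVP, 19.4 kcal/mol at B3LYP/6-31G(d), 18.0 kcal/mol at ωB97X-D/def2-SVP, 23.9 kcal/mol at ωB97X-D/def2-TZVP and 21.0 kcal/mol at ωB97M-V/def2-TZVP. The blind forecast of 19.0 kcal/mol for the barrier in electronic energy above the complex of the two partners at ωB97M-V/def2-TZVP//B3LYP-D3(BJ)/def2-SVP in the gas phase lies 2.0 kcal/mol under the calculated value and counts as a hit.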